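Notes to self, cycloaddition of `[CH2:3]=[CH:4]/[CH:2]=[CH:7]/c1ccco1` with `O=C/[CH:6]=[CH:9]/Cl`. Bookkeeping comes before anything else. C3-C9 forms and C7-C6 forms; these are the only two new bonds, and as drawn nothing breaks outright. Inside the diene, C3-C4 drops to a single bond and C2-C7 drops to a single bond, while C4-C2 rises to a double bond. On the other molecule, C9-C6 drops to a single bond. The whole thing with labels: `c1coc(/[CH:7]=[CH:2]/[CH:4]=[CH2:3])c1.O=C/[CH:6]=[CH:9]/Cl>>O=C[C@H:6]1[C@@H:7](c2ccco2)[CH:2]=[CH:4][CH2:3][C@@H:9]1Cl`.

Who carries what: C7 bears the furyl ring, C3 is the plain methylene end of the diene. C6 bears the aldehyde group, C9 bears the chlorine. So the furyl-bearing carbon joins the aldehyde-bearing carbon, and the methylene end joins the chlorine-bearing carbon. The product `O=C[C@H:6]1[C@@H:7](c2ccco2)[CH:2]=[CH:4][CH2:3][C@@H:9]1Cl` is a cyclohexene with three stereocentres, at C6, C7 and C9.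

At the saddle point the reacting atoms form a ring of six atoms; the approach is endo and the diene is s-cis. The structures of the saddle point and of the minima on both sides were optimised at B3LYP-D3(BJ)/def2-SVP, and every other level below is a single point on those structures.

Questions I want answered here. How high is the barrier at the level that gave the structures? What do the other levels make of it? What is the part of the dispersion term?

Convention for these notes: energies are given in electronic energy at B3LYP-D3(BJ)/def2-SVP in the gas phase, unless something else is named, and a barrier is counted from the separated molecules. For the climb to the saddle point the calculation gives a barrier of 9.2 kcal/mol in electronic energy above the separated molecules at B3LYP-D3(BJ)/def2-SVP in the gas phase. The other side of the step comes out as a -37.9 kcal/mol reaction energy in electronic energy between the separate, relaxed molecules of the two sides at B3LYP-D3(BJ)/def2-SVP in the gas phase.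

Now the same functional and basis set with the dispersion term taken off. That yields a barrier of 20.5 kcal/mol in electronic energy above the separated molecules at B3LYP/def2-SVP//B3LYP-D3(BJ)/def2-SVP in the gas phase. Put as a shift, at B3LYP-D3(BJ)/def2-SVP, in electronic energy, the D3(BJ) dispersion term lowers the barrier, counted from the separated molecules, by 11.4 kcal/mol. The accompanying value for the product side is a -26.2 kcal/mol reaction energy in electronic energy between the separate, relaxed molecules of the two sides at B3LYP/def2-SVP//B3LYP-D3(BJ)/def2-SVP in the gas phase.

Next level by name. Here I note a barrier of 12.2 kcal/mol in electronic energy above the separated molecules at M06-2X/6-31G(d)//B3LYP-D3(BJ)/def2-SVP in the gas phase, along with a -45.6 kcal/mol reaction energy in electronic energy between the separate, relaxed molecules of the two sides at M06-2X/6-31G(d)//B3LYP-D3(BJ)/def2-SVP in the gas phase. Against the starting level, going from B3LYP-D3(BJ)/def2-SVP to M06-2X/6-31G(d)//B3LYP-D3(BJ)/def2-SVP, in electronic energy in the gas phase, raises the barrier, counted from the separated molecules, by 3.0 kcal/mol.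

Then the range-separated one, for which the single points show a barrier of 13.3 kcal/mol in electronic energy above the separated molecules at ωB97X-D/def2-SVP//B3LYP-D3(BJ)/def2-SVP in the gas phase. As for its shift, going from B3LYP-D3(BJ)/def2-SVP to ωB97X-D/def2-SVP//B3LYP-D3(BJ)/def2-SVP, in electronic energy in the gas phase, raises the barrier, counted from the separated molecules, by 4.2 kcal/mol.

Finally the one level with a triple-zeta basis set, which has a barrier of 11.2 kcal/mol in electronic energy above the separated molecules at PBE0-D3(BJ)/def2-TZVP//B3LYP-D3(BJ)/def2-SVP in the gas phase. For the comparison with the starting level, going from B3LYP-D3(BJ)/def2-SVP to PBE0-D3(BJ)/def2-TZVP//B3LYP-D3(BJ)/def2-SVP, in electronic energy in the gas phase, raises the barrier, counted from the separated molecules, by 2.1 kcal/mol.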